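`Br[C:5]([CH:6]=[CH2:8])=[CH2:2].N#C/[CH:9]=[CH:3]/Cl`

Ring of six reacting atoms, walking round it: C2, C5, C6, C8, C3, C9, and back to C2. Four of them belong to the diene, `Br[C:5]([CH:6]=[CH2:8])=[CH2:2]`, and two to the alkene, `N#C/[CH:9]=[CH:3]/Cl`. The path taken here is the endo one.

The diene is an open chain of four carbons. C2 and C8 are its two methylene ends, and C5 and C6 are its inner carbons. C5 carries the bromine, which puts that atom on an inner carbon right next to the end C2. C6 carries one hydrogen and no other group.

The alkene has two carbons, C3 and C9, each with one hydrogen. C9 carries the cyano group and C3 carries the chlorine, and as drawn these two groups stand on opposite sides of the double bond.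

Now the changes. C8 joins the chlorine-bearing carbon, so C8-C3 forms. C2 joins the cyano-bearing carbon, so C2-C9 forms. C5-C2 drops to a single bond, C8-C6 drops to a single bond, and C3-C9 drops to a single bond. C6-C5 rises to a double bond.

The product, `N#C[C@H:9]1[CH2:2][C:5](Br)=[CH:6][CH2:8][C@@H:3]1Cl`, is a six-membered carbocycle with one ring double bond, sitting between the former inner carbons of the diene. The bromine stays on C5, so it ends up on an alkene carbon of the ring, and C6 is the other alkene carbon, with its hydrogen. C2 and C8 are now ring methylenes. The cyano group stays on C9 and the chlorine on C3, and these two carbons are ring neighbours and the two stereocentres of the product. Going round the ring, C2 alone separates C9 from C5, while C8 and C6 separate C3 from C5.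

A card of this reaction's class is counted over 49 reactions that we have computed ourselves, each with a path that joins its two ends; each is, as drawn, a Diels-Alder reaction; all of them are computed here along the path that puts the dienophile's carbonyl, cyano or nitro group endo (under the diene, towards its two inner carbons) and places the carbon that bears it 1,3 to the diene's substituted carbon on the new ring, and pair a 2-substituted open-chain diene with an (E)-1,2-disubstituted alkene. Energies are electronic energies at ωB97M-V/def2-TZVP//B3LYP-D3(BJ)/def2-SVP in the gas phase; a barrier counts from the separated molecules. The card's median barrier is 19.3 kcal/mol, and eight of ten of its barriers lie between 15.5 kcal/mol and 25.4 kcal/mol. How far such an estimate carries, the members show: left out in turn and given the median of the others, they are missed by 3.1 kcal/mol on the mean; for 37% of them the estimate lies within two kcal/mol. For this reaction the estimate, the median of the other members, is 19.3 kcal/mol. Calculated, the barrier is 21.4 kcal/mol. Against the card's middle eight tenths this barrier lies inside the span. At 2.1 kcal/mol too low, the estimate's miss is smaller than the card's mean error of 3.1 kcal/mol. At the saddle point, C8-C3: between 2.07 Å and 2.22 Å in eight of ten of the card's reactions, 2.15 Å by the card's estimate, 2.23 Å in the calculation; C2-C9: between 2.24 Å and 2.47 Å in eight of ten of the card's reactions, 2.33 Å by the card's estimate, 2.28 Å in the calculation. By how far its bonds have changed, this is an early transition state.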